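`COc1ccc([C:6]#[N+:2][N-:4]C)cc1.[CH2:1]=[O:9]`

You asked: when the group on C6 is swapped, what becomes of the barrier for adding formaldehyde, and what else changes from member to member along with it?

Let us begin with the drawing and with what sits on the reacting atoms. Take the 4-methoxyphenyl member as our model: `COc1ccc([C:6]#[N+:2][N-:4]C)cc1.[CH2:1]=[O:9]>>COc1ccc([C:6]2=[N:2][N:4](C)[CH2:1][O:9]2)cc1`. Its first partner is `C[N-:4][N+:2]#[C:6]c1ccc(OC)cc1`. Read along the chain. C6 carries the aryl group and is drawn with a triple bond to N2, which bears a formal plus charge. N2 is bonded to N4, which bears a formal minus charge and a methyl group. The second partner, `[CH2:1]=[O:9]`, is formaldehyde, with C1 doubly bonded to O9 and nothing on C1 but hydrogen.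

Now follow the atoms across the arrow. Two bonds form: O9 attaches to C6, and C1 attaches to N4. The old carbon-oxygen double bond, O9-C1, drops to a single bond. C6-N2 is drawn triple on the left and double on the right. The product, `COc1ccc([C:6]2=[N:2][N:4](C)[CH2:1][O:9]2)cc1`, is a five-membered ring that holds C6, N2, N4, C1 and O9. All four members share this bond pattern, and in each of them the reacting atoms form a ring of five atoms at the transition state.

What differs, then? Only the group on C6, and that group sits directly on a reacting atom. Compare `C[N-:4][N+:2]#[C:6]C(C)(C)C`, `C[N-:4][N+:2]#[C:6]c1ccc([N+](=O)[O-])cc1` and `C[N-:4][N+:2]#[C:6]c1ccc(F)cc1` with the partner we just read. The members fall into two groups as drawn. In three of them, C6 is bonded to a phenyl ring: 4-methoxyphenyl, 4-nitrophenyl and 4-fluorophenyl. These three differ only at the ring carbon opposite the one attached to C6, which carries methoxy, nitro or fluorine, away from the reacting atoms. In the fourth, tert-butyl, C6 is bonded to a saturated carbon that bears three methyl groups. The methyl group on N4 and the formaldehyde partner stay the same throughout.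

So the open questions are these. How high is the barrier for each member? And which other quantity changes from one member to the next?

We need one convention for the energies: energies are given in electronic energy at ωB97M-V/def2-TZVP//B3LYP-D3(BJ)/def2-SVP in the gas phase, unless something else is named, and a barrier is counted from the separated molecules. For the four members, in rising order of the barrier in electronic energy above the separated molecules at ωB97M-V/def2-TZVP//B3LYP-D3(BJ)/def2-SVP in the gas phase: the tert-butyl member, -3.2 kcal/mol; the 4-methoxyphenyl member, -1.9 kcal/mol, and the 4-nitrophenyl member, -1.6 kcal/mol, and the 4-fluorophenyl member, -1.1 kcal/mol, about the same. A minus sign in these values places the saddle point beneath the separated molecules. The spread across the series is a range of 2.1 kcal/mol between the lowest and the highest value of the barrier in electronic energy above the separated molecules at ωB97M-V/def2-TZVP//B3LYP-D3(BJ)/def2-SVP in the gas phase in the series. Beside it stands a range of 2.1 kcal/mol between the lowest and the highest value of the barrier in electronic energy above the separated molecules at B3LYP-D3(BJ)/def2-SVP in the gas phase in the series.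

Let us take one other quantity at a time, beginning with the energy of the whole ring closure. How much does each member release? The calculation gives a reaction energy for the 4-methoxyphenyl member of -64.9 kcal/mol in electronic energy between the separate, relaxed molecules of the two sides at ωB97M-V/def2-TZVP//B3LYP-D3(BJ)/def2-SVP in the gas phase. Next comes a reaction energy for the tert-butyl member of -65.8 kcal/mol in electronic energy between the separate, relaxed molecules of the two sides at ωB97M-V/def2-TZVP//B3LYP-D3(BJ)/def2-SVP in the gas phase. Among the phenyl compounds, the nitro one has a reaction energy for the 4-nitrophenyl member of -66.8 kcal/mol in electronic energy between the separate, relaxed molecules of the two sides at ωB97M-V/def2-TZVP//B3LYP-D3(BJ)/def2-SVP in the gas phase. The fluorine-bearing one comes out with a reaction energy for the 4-fluorophenyl member of -65.3 kcal/mol in electronic energy between the separate, relaxed molecules of the two sides at ωB97M-V/def2-TZVP//B3LYP-D3(BJ)/def2-SVP in the gas phase.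

Now turn to the saddle point itself. How far have the bonds come there? For this question, the bond orders are of Wiberg's kind, in the IAO basis, at B3LYP-D3(BJ)/def2-SVP. In position along the path, the transition state is early in all four members. Averaging the two new bonds, the two forming bonds have made 25% of their change in bond order on average at the transition state of the 4-methoxyphenyl member, and the two forming bonds have made 23% of their change in bond order on average at the transition state of the tert-butyl member. For the other two compounds, the two forming bonds have made 24% of their change in bond order on average at the transition state of the 4-nitrophenyl member, and the two forming bonds have made 25% of their change in bond order on average at the transition state of the 4-fluorophenyl member.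

An average can hide the separate bonds, so let us open it up member by member. Starting with our model, C6-O9 has made 17% of its change in bond order at the transition state of the 4-methoxyphenyl member, and N4-C1 has made 33% of its change in bond order. With the saturated carbon on C6, C6-O9 has made 15% of its change in bond order at the transition state of the tert-butyl member, and N4-C1 has made 31% of its change in bond order. Turning to the nitro compound, C6-O9 has made 18% of its change in bond order at the transition state of the 4-nitrophenyl member, and N4-C1 has made 30% of its change in bond order. For the fluorine-bearing compound, C6-O9 has made 17% of its change in bond order at the transition state of the 4-fluorophenyl member, and N4-C1 has made 32% of its change in bond order.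

One quantity remains: how evenly do the bonds change at the saddle point? The computed structures give a synchronicity of 0.67 at the transition state of the 4-methoxyphenyl member and a synchronicity of 0.66 at the transition state of the tert-butyl member. The remaining pair carry a synchronicity of 0.74 at the transition state of the 4-nitrophenyl member and a synchronicity of 0.70 at the transition state of the 4-fluorophenyl member.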